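`C[C:3]1=[C:5](N)[O:9][CH2:7]1`

What happens to the ring opening of this four-membered ring when the methyl group on C3 is replaced by a 1-iminoethyl group?

Two bonds have to break, C7-C3 and C5-O9, while C7-O9 rises to a double bond and C5-C3 rises to a triple bond. You can see all of this in the methyl member, `C[C:3]1=[C:5](N)[O:9][CH2:7]1`. There, C3 and C5 share the ring's double bond, C5 carries the amino group and O9, and C7 links O9 back to C3. The ring comes apart into two molecules: `C[C:3]1=[C:5](N)[O:9][CH2:7]1>>[O:9]=[CH2:7].C[C:3]#[C:5]N`.

The other member, `[H]/N=C(/C)[C:3]1=[C:5](N)[O:9][CH2:7]1`, carries a 1-iminoethyl group on C3 in place of the methyl group, and everything else is the same. The change therefore sits directly on a reacting atom. C3 is one end of C7-C3, which breaks, and one end of C5-C3, which rises to a triple bond.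

That leaves some open questions. How high is each barrier? Does the bond at C3 respond to the new group? What happens to C5-O9, whose carbon is the neighbour of C3?

Let us take the energies to begin with: what follows is electronic energy at ωB97M-V/def2-TZVP on geometries from B3LYP-D3(BJ)/def2-SVP in the gas phase wherever nothing else is named, with each barrier counted from the minimum at the reactant end of the path. Now to your question: from the methyl member to the 1-iminoethyl member the barrier in electronic energy above the minimum at the reactant end of the path at ωB97M-V/def2-TZVP//B3LYP-D3(BJ)/def2-SVP in the gas phase goes up by 8.3 kcal/mol, from 57.4 kcal/mol to 65.7 kcal/mol.

Next we look inside each transition state, with one convention in hand: charges are IAO charges and bond orders are Wiberg bond orders in the IAO basis, at B3LYP-D3(BJ)/def2-SVP. Take C7-C3, the bond at the atom that carries the group, and set it beside C5-O9. For the methyl group on C3, at the transition state of the methyl member, C7-C3 is less advanced than C5-O9. With the new group in place, at the transition state of the 1-iminoethyl member, C5-O9 is further along than C7-C3. Comparing the two members directly, the two members are about the same in the share of its change in bond order that C7-C3 has made, the share of its change in bond order that C5-O9 has made, the charge on C7 and the charge on C5, all at the transition state.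

Where does the saddle point sit along the path? In the calculation, the transition state is central in both members.

What about the charge on C3 itself? Here, the charge on C3 at the transition state of the methyl member, -0.03 e, is more positive than that at the transition state of the 1-iminoethyl member, -0.08 e. And on O9, the atom at the far side of the ring from C3? In the optimised structures, the charge on O9 at the transition state of the methyl member, -0.74 e, is more negative than that at the transition state of the 1-iminoethyl member, -0.71 e.

Where does each path end? The two end points compare like this: the reaction energy in electronic energy between the minima at the two ends of the path at ωB97M-V/def2-TZVP//B3LYP-D3(BJ)/def2-SVP in the gas phase for the methyl member, 24.4 kcal/mol, is lower than that for the 1-iminoethyl member, 27.9 kcal/mol.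

The calculations that supplied the geometries carry barriers of their own: the methyl member has a barrier for the methyl member of 58.3 kcal/mol in electronic energy above the minimum at the reactant end of the path at B3LYP-D3(BJ)/def2-SVP in the gas phase, and the 1-iminoethyl member has a barrier for the 1-iminoethyl member of 66.1 kcal/mol in electronic energy above the minimum at the reactant end of the path at B3LYP-D3(BJ)/def2-SVP in the gas phase.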